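The bond to be made in `CC[S@@:7](=O)[O:5][CH2:4][C:1]#[C:3]C1CC1>>CC[S@@:7](=O)(=[O:5])[C:3](C1CC1)=[C:1]=[CH2:4]` is C3-S7, and the bond to be broken is C4-O5.

The step drawn here, read from left to right, is a [2,3] rearrangement of a propargyl sulfinate to an allenyl sulfone.

The left side is the propargyl sulfinate. Its sulfur S7 carries an ethyl group, a doubly bonded oxygen that bears no label, and O5, and O5 links S7 to the methylene carbon C4. C4 is attached to C1, and C1 is triply bonded to C3, which carries a cyclopropyl group, a ring of three carbons. S7 is drawn with a defined configuration. Read along the bonds, S7, O5, C4, C1 and C3 make an open chain of five atoms, and the new bond C3-S7 joins its two ends. The right side is the allenyl sulfone. Here S7 carries four groups: the ethyl group, the unlabelled oxygen, O5 as a second doubly bonded oxygen, and C3. O5-S7 rises to a double bond. C1-C4 rises to a double bond, and C4 is a terminal methylene with two hydrogens. C3-C1, a triple bond on the left, is a double bond on the right. C1 stands between C3 and C4, doubly bonded to each, and C3 bears the cyclopropyl group and the sulfur.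

The energies are electronic, in the gas phase; both levels are run on one set of geometries, from B3LYP-D3(BJ)/def2-SVP; reaction energies are differences between the reactant and the product, each at its lowest located minimum. This step's reaction energy is -9.1 kcal/mol at M06-2X/def2-TZVP and -12.5 kcal/mol at ωB97M-V/def2-TZVP; that is a shift of -3.4 kcal/mol. For this class (78 counted steps), the same change of level shifts the reaction energy by -3.1 kcal/mol in the median, by -3.6 kcal/mol to -2.5 kcal/mol in eight of ten; among those counted, this step lies inside that span. On a further step of the class, take 3.1 kcal/mol off the value at M06-2X/def2-TZVP, and the result estimates its reaction energy at ωB97M-V/def2-TZVP, allowing 0.6 kcal/mol, as far as that span reaches from the median; that margin is on the change of level alone. Applied to this step, the rule turns -9.1 kcal/mol into -12.2 kcal/mol (less 3.1 kcal/mol), against -12.5 kcal/mol at ωB97M-V/def2-TZVP; the difference, 0.3 kcal/mol, is inside the margin.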